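Question: follow the step below from its structures along its path, and state which bonds form, where the transition state lies and how high the barrier stands.

The reaction as drawn is `Cl[C:9]#[N+:8][N-:5]c1ccccc1.CN(C)C(=O)[C:6]#[CH:2]>>CN(C)C(=O)[c:6]1[c:9](Cl)[n:8][n:5](-c2ccccc2)[cH:2]1`. As drawn, from left to right, this step is a 1,3-dipolar cycloaddition of a nitrile imine to an alkyne.

In `Cl[C:9]#[N+:8][N-:5]c1ccccc1`, C9 carries the chlorine and is drawn with a triple bond to N8, which bears the positive charge. Next to N8 stands N5, which bears the negative charge and carries the phenyl ring. In `CN(C)C(=O)[C:6]#[CH:2]`, C6 carries the dimethylamide group and is joined by a triple bond to C2, which carries one hydrogen.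

Two bonds form. C9-C6 joins the carbon with the chlorine to the carbon with the dimethylamide group, and N5-C2 joins the nitrogen with the phenyl ring to the carbon with the hydrogen. The product is `CN(C)C(=O)[c:6]1[c:9](Cl)[n:8][n:5](-c2ccccc2)[cH:2]1`. In it C6, C9, N8, N5 and C2 make up a five-membered ring, with the chlorine on C9, the dimethylamide group on C6, the phenyl ring on N5 and the hydrogen on C2. The atoms C9 and N8, drawn triple-bonded in one reactant, and C6 and C2, drawn triple-bonded in the other, all stand in that ring.

To follow the changes, two conventions are needed. Bond orders are Wiberg bond orders in the IAO basis. Unless something else is named, an energy here is an electronic energy at B3LYP-D3(BJ)/def2-SVP in the gas phase, and a barrier is counted from the complex of the two partners. Along the path the bonds change in one stage.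

Where does the transition state lie? The transition state comes at 21% of the stretch of the path in which the bonds change. How far have the bond changes come at that point? Judged by how far the bond changes have come at the transition state, 14% on average (under 40% early, over 60% late), the transition state is early; the per cent of the stretch says where it lies on the way, which is another measure. How high is the barrier? The calculation gives a barrier of 5.5 kcal/mol at B3LYP-D3(BJ)/def2-SVP in the gas phase, in electronic energy, above the complex of the two partners. Beside it stands a barrier of 7.2 kcal/mol at ωB97M-V/def2-TZVP//B3LYP-D3(BJ)/def2-SVP in the gas phase, in electronic energy, above the complex of the two partners.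

Now look at C9 and C6 and at N5 and C2: the point at 25% of the stretch of the path in which the bonds change has an electronic energy at B3LYP-D3(BJ)/def2-SVP in the gas phase of 5.2 kcal/mol above the complex of the two partners, with 2.32 Å for C9-C6 (bond order 0.22), 2.39 Å for N5-C2 (0.21). Then, at C9 and C6 and at N5 and C2, the point at 75% of that stretch has an energy of -48.5 kcal/mol, with 1.60 Å for C9-C6 (bond order 1.01), 1.79 Å for N5-C2 (0.88). At 75% of that stretch the path is not yet at its end: the energy there lies 59.2 kcal/mol above the minimum at the product end of the path. The step comes out with a reaction energy of -107.7 kcal/mol at B3LYP-D3(BJ)/def2-SVP in the gas phase, in electronic energy, between the minima at the two ends of the path.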